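`CN1[C:3](C)([CH3:6])[C@H:2]1[CH3:1]`

Six atoms make up the ring in which the bonds change at the saddle point: H1, C1, C2, C3, C6 and H6. In the reactant `CN1[C:3](C)([CH3:6])[C@H:2]1[CH3:1]`, C2 and C3 are the two carbon atoms of a three-membered ring that nitrogen completes. C1 is the methyl carbon on C2, and C6 is one of the two methyl carbons on C3.

What must happen to reach the products? C2-C3 breaks, and with it the small ring opens while both carbon atoms stay on nitrogen. C1-H1 breaks and C6-H6 breaks, and H1-H6 forms, which sets free `[H][H]`. C1-C2 rises to a double bond and C3-C6 rises to a double bond. What is left is `C=CN(C)C(=C)C`, an amine that carries a vinyl group, an isopropenyl group and its methyl group. The whole change is written `CN1[C:3](C)([CH3:6])[C@H:2]1[CH3:1]>>CN([C:3](C)=[CH2:6])[CH:2]=[CH2:1].[H][H]`.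

At which level were the structures found? The saddle point and the minima on both sides of it were optimised at B3LYP-D3(BJ)/def2-SVP in the gas phase. The two other levels are single points on those same geometries.

Three bonds are given up and one is made in a single step, so the question of height comes next. How high does the saddle point stand, and how does the number move from one level to the next? A convention is needed before any energy is named: energies are given in electronic energy at B3LYP-D3(BJ)/def2-SVP in the gas phase, unless something else is named, and a barrier is counted from the minimum at the reactant end of the path.

For the climb at the level of the geometries, the calculation gives a barrier of 68.9 kcal/mol in electronic energy above the minimum at the reactant end of the path at B3LYP-D3(BJ)/def2-SVP in the gas phase.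

What do the two other functionals, with their own basis set, make of the same climb? The calculation gives a barrier of 77.5 kcal/mol in electronic energy above the minimum at the reactant end of the path at M06-2X/def2-TZVP//B3LYP-D3(BJ)/def2-SVP in the gas phase. The other single point yields a barrier of 77.5 kcal/mol in electronic energy above the minimum at the reactant end of the path at ωB97M-V/def2-TZVP//B3LYP-D3(BJ)/def2-SVP in the gas phase.

Where does the product side lie? Between the two ends, the calculation gives a reaction energy of 28.6 kcal/mol in electronic energy between the minima at the two ends of the path at B3LYP-D3(BJ)/def2-SVP in the gas phase. The next level in the order gives a reaction energy of 31.1 kcal/mol in electronic energy between the minima at the two ends of the path at M06-2X/def2-TZVP//B3LYP-D3(BJ)/def2-SVP in the gas phase. The remaining one gives a reaction energy of 31.9 kcal/mol in electronic energy between the minima at the two ends of the path at ωB97M-V/def2-TZVP//B3LYP-D3(BJ)/def2-SVP in the gas phase.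

What remains is the distance of each barrier from that of the geometry's own level. According to the calculation, going from B3LYP-D3(BJ)/def2-SVP to M06-2X/def2-TZVP//B3LYP-D3(BJ)/def2-SVP, in electronic energy in the gas phase, raises the barrier, counted from the minimum at the reactant end of the path, by 8.6 kcal/mol. Likewise, going from B3LYP-D3(BJ)/def2-SVP to ωB97M-V/def2-TZVP//B3LYP-D3(BJ)/def2-SVP, in electronic energy in the gas phase, raises the barrier, counted from the minimum at the reactant end of the path, by 8.7 kcal/mol.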